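How can one and the same saddle point carry several barriers, and what does "the barrier" of this step mean?

Good question, and we will take it slowly, beginning with the drawing: `C/[N:6]=[C:5](\c1cc(F)cc(F)c1)[N:2]=[N+:9]=[N-:7]>>C[n:6]1[c:5](-c2cc(F)cc(F)c2)[n:2][n:9][n:7]1`. Look at the atoms that take part. C5 carries a phenyl ring with two fluorine atoms, and it is also bonded to two nitrogens. One is N6, which bears a methyl group and is joined to C5 by a double bond. The other is N2, the inner end of the azide chain that runs on through N9 to N7. On the right-hand side, N6 and N7 are bonded: N6-N7 is the new bond. The product holds a five-membered ring of four nitrogens and one carbon, with the methyl group and the fluorinated phenyl ring as its two substituents. The step drawn here, read from left to right, is an azide-tetrazole ring closure.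

Now the questions. How high is the saddle point above the open azide? Does that height change with the kind of energy we count in? What happens when the same geometries meet other levels of theory, and what happens with a solvent around them?

Let us settle one convention before any number: what follows is electronic energy at ωB97M-V/def2-TZVP on geometries from B3LYP-D3(BJ)/def2-SVP in the gas phase wherever nothing else is named, with each barrier counted from the reactant at its lowest located minimum. For the closure of N6-N7, the calculation gives a barrier in electronic energy above the reactant at its lowest located minimum at ωB97M-V/def2-TZVP//B3LYP-D3(BJ)/def2-SVP in the gas phase that comes to 13.9 kcal/mol.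

Next we walk through the kinds of energy, one addition at a time, always for the same saddle point and the same reactant. Zero-point energy enters the count, and the step then has a barrier in electronic energy with zero-point energy above the reactant at its lowest located minimum at ωB97M-V/def2-TZVP//B3LYP-D3(BJ)/def2-SVP in the gas phase that comes to 13.4 kcal/mol. Moving to enthalpy, we have a barrier in enthalpy above the reactant at its lowest located minimum at ωB97M-V/def2-TZVP//B3LYP-D3(BJ)/def2-SVP in the gas phase that comes to 12.9 kcal/mol. Moving on to free energy, the step shows a barrier in free energy (harmonic, 1 atm) above the reactant at its lowest located minimum at ωB97M-V/def2-TZVP//B3LYP-D3(BJ)/def2-SVP in the gas phase that comes to 14.1 kcal/mol. The treatment of low modes after Grimme places each vibration's entropy between that of a harmonic oscillator and that of a free rotor, the softer the vibration, the closer to the rotor, while zero-point energy and enthalpy stay harmonic. With those low modes, the step has a barrier in free energy (low modes after Grimme, 1 atm) above the reactant at its lowest located minimum at ωB97M-V/def2-TZVP//B3LYP-D3(BJ)/def2-SVP in the gas phase that comes to 14.0 kcal/mol. The standard state is the last choice of this kind. Changing it brings a barrier in free energy (harmonic, 1 M) above the reactant at its lowest located minimum at ωB97M-V/def2-TZVP//B3LYP-D3(BJ)/def2-SVP in the gas phase that comes to 14.1 kcal/mol. For the low modes, the same change brings a barrier in free energy (low modes after Grimme, 1 M) above the reactant at its lowest located minimum at ωB97M-V/def2-TZVP//B3LYP-D3(BJ)/def2-SVP in the gas phase that comes to 14.0 kcal/mol.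

Now we return to bare electronic energy and change only the method that evaluates the fixed structures. Keeping the structures of the saddle point and of the minima on both sides as B3LYP-D3(BJ)/def2-SVP gave them, the barrier in electronic energy above the reactant at its lowest located minimum in the gas phase is 13.2 kcal/mol at B3LYP-D3(BJ)/def2-SVP, 12.2 kcal/mol at B3LYP/6-31G(d), 13.7 kcal/mol at PBE0-D3(BJ)/def2-SVP, 14.5 kcal/mol at ωB97X-D/def2-SVP and 13.9 kcal/mol at ωB97M-V/def2-TZVP. Each of these can also be paired with the level of the geometries. Taking them one at a time, set against B3LYP-D3(BJ)/def2-SVP, B3LYP/6-31G(d)//B3LYP-D3(BJ)/def2-SVP moves the barrier, counted from the reactant at its lowest located minimum, by 1.0 kcal/mol, which counts as about the same, both in electronic energy in the gas phase. Next, set against B3LYP-D3(BJ)/def2-SVP, PBE0-D3(BJ)/def2-SVP//B3LYP-D3(BJ)/def2-SVP moves the barrier, counted from the reactant at its lowest located minimum, by 0.5 kcal/mol, which counts as about the same, both in electronic energy in the gas phase. Then, set against B3LYP-D3(BJ)/def2-SVP, ωB97X-D/def2-SVP//B3LYP-D3(BJ)/def2-SVP raises the barrier, counted from the reactant at its lowest located minimum, by 1.3 kcal/mol, both in electronic energy in the gas phase.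

Solvent comes last, with two continuum models for each of two solvents. Going from the gas phase to a conductor-like polarizable continuum model of acetonitrile at B3LYP-D3(BJ)/def2-SVP, in electronic energy, moves the barrier, counted from the reactant at its lowest located minimum, by 0.6 kcal/mol, which counts as about the same. Staying with that solvent, going from the gas phase to the SMD (solvation model based on density) continuum model of acetonitrile at B3LYP-D3(BJ)/def2-SVP, in electronic energy, lowers the barrier, counted from the reactant at its lowest located minimum, by 1.2 kcal/mol. For the other solvent, going from the gas phase to a conductor-like polarizable continuum model of toluene at B3LYP-D3(BJ)/def2-SVP, in electronic energy, moves the barrier, counted from the reactant at its lowest located minimum, by 0.3 kcal/mol, which counts as about the same. Likewise, going from the gas phase to the SMD (solvation model based on density) continuum model of toluene at B3LYP-D3(BJ)/def2-SVP, in electronic energy, moves the barrier, counted from the reactant at its lowest located minimum, by 0.9 kcal/mol, which counts as about the same.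

That leaves the question of where the step leads, from the open azide to the closed ring. The closure has a reaction energy in electronic energy between the minima at the two ends of the path at B3LYP-D3(BJ)/def2-SVP in the gas phase that comes to -17.8 kcal/mol. The step shows a reaction energy in electronic energy between the minima at the two ends of the path at ωB97M-V/def2-TZVP//B3LYP-D3(BJ)/def2-SVP in the gas phase that comes to -22.9 kcal/mol.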